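In `C[c:2]1[n:1][cH:3][c:9](C)[n:5]1O>>C[C:2]1=[N:1][CH:3]1/[C:9](C)=[N:5]/O`, the bond C2-C3 has to be made and the bond N5-C2 has to be broken. By its class are meant the steps of two public data sets, computed anew, that share its pattern of bonds formed, broken and changed in order between the same elements. The reactant, `C[c:9]1[cH:3][n:1][c:2](C)[n:5]1O`, is an imidazole: a five-membered ring of three carbons and two nitrogens, running N5, C2, N1, C3, C9 and back to N5. C2 stands between the two ring nitrogens and bears a methyl group. C3 is the one ring carbon with a hydrogen. C9, its neighbour, bears the second methyl group and is bonded to N5. N5 bears a hydroxy group, and N1 bears no substituent. C2 and C3 share N1 as a common neighbour and are not bonded to each other in the reactant. No atom carries a formal charge on either side of the arrow, and the two structures are isomers: one molecule gives one molecule. Each methyl group, the hydrogen on C3 and the hydroxy group stay on the atoms that bear them in the reactant. Closing C2-C3 across N1 makes a three-membered ring of C2, C3 and N1, and breaking N5-C2 opens the five-membered ring. Within the three-membered ring, C2-N1 rises to a double bond and C3-N1 drops to a single bond. Outside it, C9-C3 drops to a single bond and N5-C9 rises to a double bond. The product, `C[C:2]1=[N:1][CH:3]1/[C:9](C)=[N:5]/O`, is an azirine whose C3 bears an oxime side chain. Barriers from the minimum at the reactant end of the path, in electronic energy, in the gas phase, on geometries optimised at B3LYP-D3(BJ)/def2-SVP. This step's barrier reads 89.2 kcal/mol at B3LYP/def2-SVP and 89.6 kcal/mol at B3LYP-D3(BJ)/def2-SVP, a move by +0.4 kcal/mol. The 52 steps of its class computed alike show +0.2 kcal/mol in the median for that change, eight of ten between -0.2 kcal/mol and +0.5 kcal/mol: this step lies inside that span. The class's median move, +0.2 kcal/mol, is small: what counts on a next step of this class computed alike is the allowance: the barrier at B3LYP/def2-SVP with the median added came within 0.4 kcal/mol of the barrier at B3LYP-D3(BJ)/def2-SVP in eight of ten or more of these steps. On this step itself 89.2 kcal/mol with the median added gives 89.4 kcal/mol, 0.2 kcal/mol from the 89.6 kcal/mol at B3LYP-D3(BJ)/def2-SVP: within that allowance; taken as it is, the barrier at B3LYP/def2-SVP misses that at B3LYP-D3(BJ)/def2-SVP by 0.4 kcal/mol; this step is itself among the 52 steps counted.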